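`CC(C)O/[CH:8]=[CH:6]/[CH2:9][B:7](Cl)Cl>>CC(C)O[C@@H:8]([CH:6]=[CH2:9])[B:7](Cl)Cl`

`C[Si](C)(C)/[CH:8]=[CH:6]/[CH2:9][B:7](Cl)Cl>>C[Si](C)(C)[C@H:8]([CH:6]=[CH2:9])[B:7](Cl)Cl`

As drawn, from left to right, either reaction is a 1,3-borotropic shift of an allylboron compound.

The single change between the two structures is the group on C8: an isopropoxy group, bound through its oxygen, in the isopropoxy member, and a trimethylsilyl group, bound through its silicon, in the trimethylsilyl member. Apart from that group, the two reactants are drawn alike. Each has a three-carbon chain in which C8 and C6 share a double bond, and C9 is a methylene carbon bound to boron. That boron atom, B7, also carries two chlorine atoms. The same bond changes are drawn in both reactions. The B7-C8 bond forms and the B7-C9 bond breaks. C6-C8 drops to a single bond, and C9-C6 rises to a double bond. The changed group therefore sits directly on a reacting atom: C8 gains the bond to B7 and keeps both its hydrogen and the group. The rest of each group stands beyond the atom bound to C8. In each product, C8 carries four different substituents: a hydrogen atom, the changed group, the dichloroboryl group and a vinyl group. That vinyl group consists of C6 and C9, with C9 as its terminal methylene carbon.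

Both members' barriers are counted from the reactant at its lowest located minimum; the level B3LYP-D3(BJ)/def2-SVP and the gas phase apply to every barrier here; gaps of 1.0 kcal/mol or less are left uncalled; both kinds of energy rest on the geometries computed at B3LYP-D3(BJ)/def2-SVP, and the harmonic frequencies are computed there too; for the free energies every molecule counts as an ideal gas at 1 atm and 298.15 K.

In electronic energy the calculation gives 29.4 kcal/mol for the isopropoxy member and 21.2 kcal/mol for the trimethylsilyl member; the gap is 8.2 kcal/mol, and the lower barrier is the trimethylsilyl member's.

The isopropoxy member's barrier stands at 30.6 kcal/mol and the trimethylsilyl member's at 23.8 kcal/mol in free energy: the trimethylsilyl member has the lower barrier, by 6.8 kcal/mol.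

The change from electronic energy to free energy moves the isopropoxy member's barrier by +1.2 kcal/mol and the trimethylsilyl member's by +2.6 kcal/mol; the gap, the trimethylsilyl member's barrier less the isopropoxy member's, goes from -8.2 kcal/mol to -6.8 kcal/mol: a move of 1.4 kcal/mol.

Across 130 counted pairs of 95 reactions in this class, the same change of the kind of energy moves a barrier by 2.2 kcal/mol in the median and a pair's gap by 0.5 kcal/mol, sizes without sign; eight of ten gaps move by 0.9 kcal/mol or less; where the gap is called in electronic energy, in 88 pairs, the order holds in free energy in 82, turns in none and is too close to call in 6; this pair is among those counted.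

When a further pair of the class is taken up, the gap in free energy is estimated as the gap in electronic energy, plus or minus 0.9 kcal/mol in eight cases of ten; a single barrier is another matter: its median move, 2.2 kcal/mol, is at least twice the gap's, 0.5 kcal/mol; none of these numbers says how accurate the harmonic treatment is.

The gap of this pair moves by 1.4 kcal/mol, which lies beyond the 0.9 kcal/mol that covers eight cases of ten; the trimethylsilyl member has the lower barrier in electronic energy and in free energy alike: the order holds.

How often such an estimate holds was counted on some computed cases of the class; for further cases it may hold less often.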